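`O=[C:1]1[O:6][CH2:7][C@H:5]1c1ccccn1>>O=[C:1]=[O:6].c1ccc([CH:5]=[CH2:7])nc1`

`O=[C:1]1[O:6][CH2:7][C@H:5]1C(F)(F)F>>O=[C:1]=[O:6].FC(F)(F)[CH:5]=[CH2:7]`

Each of the two reactions drawn here, read from left to right, is a loss of carbon dioxide from a beta-lactone ([2+2] cycloreversion to an alkene).

One thing separates the two starting materials: the group on C5, a pyridine ring in the 2-pyridyl member and a trifluoromethyl group in the trifluoromethyl member. The rest of the drawing is the same. Each starting material is a four-membered lactone ring made of C1, O6, C7 and C5. C1 is the carbonyl carbon, O6 is the ring oxygen, C7 is a methylene carbon, and C5 is a ring carbon carrying one hydrogen and the changed group, drawn as a stereocentre. In both reactions two ring bonds break, C5-C1 and C7-O6. The other two ring bonds change as well: C5-C7 rises to a double bond, and O6-C1 rises to a double bond. The changed group stands directly on C5, an atom that loses a ring bond, and it stays there. The pyridine ring is joined through the carbon next to its nitrogen. No bond inside either group is drawn as changing. One product is carbon dioxide, built from C1, its carbonyl oxygen and O6. The other is the alkene made from C5 and C7: a vinyl group on the pyridine ring for the 2-pyridyl member, and a vinyl group on the trifluoromethyl group for the trifluoromethyl member.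

Every barrier below is computed at B3LYP-D3(BJ)/def2-SVP in the gas phase; both members' barriers are counted from the reactant at its lowest located minimum; each structure is optimised at B3LYP-D3(BJ)/def2-SVP, and the harmonic frequencies are computed on it at the same level; no lower barrier is named where the two lie within 1.0 kcal/mol; for the free energies every molecule counts as an ideal gas at 1 atm and 298.15 K.

The 2-pyridyl member comes to a barrier of 36.6 kcal/mol in electronic energy, the trifluoromethyl member to one of 39.9 kcal/mol; between the two lies a gap of 3.3 kcal/mol, the 2-pyridyl member being the lower.

In free energy the calculation gives 33.8 kcal/mol for the 2-pyridyl member and 36.5 kcal/mol for the trifluoromethyl member; between the two lies a gap of 2.7 kcal/mol, the 2-pyridyl member being the lower.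

The barriers move by -2.8 kcal/mol for the 2-pyridyl member and by -3.4 kcal/mol for the trifluoromethyl member between electronic energy and free energy; the gap between the two, counted as the trifluoromethyl member's barrier less the 2-pyridyl member's, changes from +3.3 kcal/mol to +2.7 kcal/mol, by 0.6 kcal/mol.

For the 196 pairs counted in this class, which 106 reactions make up, the median size of a barrier's move is 3.1 kcal/mol, that of a gap's move 0.3 kcal/mol; 0.7 kcal/mol or less is the move of eight gaps in ten; counted over the 151 pairs whose gap is called in electronic energy: the same order in free energy in 142, the other order in none, too close to call in 9; the count takes in this pair too.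

For a further pair of this class, what the gap is in electronic energy serves as the estimate in free energy, and eight of ten stay within 0.7 kcal/mol of that; against a gap's 0.3 kcal/mol, a barrier's own median move is 3.1 kcal/mol: twice as much or more; what is counted is what the change of the kind of energy does to a pair's gap, not the error of the harmonic treatment.

This pair's own move of the gap, 0.6 kcal/mol, lies within the 0.7 kcal/mol that covers eight cases of ten; the pair's order holds: the 2-pyridyl member has the lower barrier in electronic energy and in free energy.

How often such an estimate holds was counted on some computed cases of the class; for further cases it may hold less often.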